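`[BH3-:6][NH3+:9].Fc1cccc([CH:4]=[O:7])c1>>[BH2:6][NH2:9].Fc1cccc([CH2:4][OH:7])c1`

`[BH3-:6][NH3+:9].c1coc([CH:4]=[O:7])n1>>[BH2:6][NH2:9].c1coc([CH2:4][OH:7])n1`

Taken from left to right as drawn, the one reaction is a transfer of two hydrogens from an amine borane to a carbonyl group and so is the other.

The two reactions have the same left-hand partner, an amine borane in which B6 carries the hydrogen H6 and N9 carries the hydrogen H9, with a formal negative charge on B6 and a formal positive charge on N9. On the right-hand side of each reaction its atoms stand in one uncharged molecule, with two hydrogens on each of B6 and N9. The other left-hand partner in each reaction is a carbonyl compound with C4 double-bonded to O7, and on the right-hand side it is an alcohol. Two bonds form, H9-O7 and H6-C4. Two bonds break, H9-N9 and B6-H6. C4-O7 drops to a single bond. The one group changed is the group on C4, an atom whose bonds change, and it sits there on both sides of each reaction. In the 3-fluorophenyl member it is a benzene ring joined to C4 through one ring carbon, with the fluorine on a ring carbon two bonds away from that carbon. In the oxazol-2-yl member it is a five-membered ring joined to C4 through the ring carbon that lies between the ring oxygen and the ring nitrogen.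

Reaction energies are ranked with their signs, the more negative being the lower, and not ranked at 1.0 kcal/mol or less apart; reactants and products keep their gas-phase structures, and the solvent model is applied to these in a single-point calculation; the four reaction energies are electronic energies, computed at B3LYP-D3(BJ)/def2-SVP; both reaction energies are defined alike: the difference between the separate, relaxed molecules of the two sides, with the left-hand side subtracted.

In the gas phase, -18.4 kcal/mol is computed as the reaction energy of the 3-fluorophenyl member, -23.1 kcal/mol as that of the oxazol-2-yl member; the difference comes to 4.7 kcal/mol, and the lower value belongs to the oxazol-2-yl member.

In a conductor-like polarizable continuum model of acetonitrile the 3-fluorophenyl member shows a reaction energy of -8.0 kcal/mol, the oxazol-2-yl member one of -11.3 kcal/mol; the difference comes to 3.3 kcal/mol, and the lower value belongs to the oxazol-2-yl member.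

The difference, the oxazol-2-yl member's reaction energy less the 3-fluorophenyl member's, is what a formal exchange would cost or give: the oxazol-2-yl member's reaction forwards together with the 3-fluorophenyl member's backwards.

Between the gas phase and the conductor-like model of acetonitrile the shifts in reaction energy are +10.4 kcal/mol for the 3-fluorophenyl member, +11.8 kcal/mol for the oxazol-2-yl member; with its sign, the difference is -4.7 kcal/mol before and -3.3 kcal/mol after the change, 1.4 kcal/mol apart.

In this class, where 271 pairs of 249 reactions are counted, the median sizes are 10.4 kcal/mol for the shift of a reaction energy and 0.6 kcal/mol for the change of a difference; in eight pairs out of ten the change stays at 1.3 kcal/mol or less; of 198 pairs with a lower member in the gas phase, that member is still the lower in the conductor-like model of acetonitrile in 183, the other one in 1, and the call is too close in 14; this pair was itself counted.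

If the pair is a new one of this class, the difference in the gas phase serves as the estimate in the conductor-like model of acetonitrile, to within 1.3 kcal/mol eight times out of ten; the ranking is kept in 183 of 198 ranked pairs; for a single reaction energy the median shift is 10.4 kcal/mol, two times the difference's 0.6 kcal/mol or more; the 1.3 kcal/mol reflects how the differences scatter, not how accurate the continuum model is.

In this pair the difference changes by 1.4 kcal/mol, outside the rule's 1.3 kcal/mol; the ranking is the same both times: the oxazol-2-yl member lies lower in the gas phase and in the conductor-like model of acetonitrile.

How often such an estimate holds was counted on some computed cases of the class; for further cases it may hold less often.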